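What happens, bond by bond, along the path of `Fc1ccccc1[C:9]([O:1][CH2:6][C:7]#[CH:8])=[CH2:4]>>Fc1ccccc1[C:9](=[O:1])[CH2:4][CH:8]=[C:7]=[CH2:6]`, and where on that path does the transition state lie?

As drawn, C9 carries the fluorinated benzene ring, with the fluorine on the ring carbon next to the one bonded to C9. C9 is also bonded to O1 and, by a double bond, to the methylene end C4. O1 leads on to C6, a methylene carbon, and C6 is joined to C7, which holds a triple bond to the terminal carbon C8. C4-C8 forms and O1-C6 breaks. C9-O1 rises to a double bond, C4-C9 drops to a single bond, C6-C7 rises to a double bond and C7-C8 drops to a double bond. The right side shows a ketone at C9 and an allene across C6, C7 and C8. At the transition state O1, C9, C4, C8, C7 and C6 make up a ring of six atoms. As drawn, from left to right, this step is a propargyl Claisen-type [3,3]-sigmatropic rearrangement to an allene.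

From the structures alone, the two bond changes would be coupled in a single event with no intermediate. The forecaster reasoned that C4-C8 should form ahead of O1-C6 breaking, since it mistakenly assumed the forming bond to be the more developed one in related ethers; in the Claisen rearrangement of allyl vinyl ethers, C-O breaking usually runs ahead of C-C forming. The forecaster expected a central transition state, given the balanced nature of a pericyclic shift. The forecaster judged the height of the barrier from the range it assumed for propargyl rearrangements at a level of this kind.

Now the path itself. What follows is electronic energy at B3LYP-D3(BJ)/def2-SVP in the gas phase wherever nothing else is named, with each barrier counted from the minimum at the reactant end of the path. The bond orders are of Wiberg's kind, in the IAO basis. Looking at C4 with C8 and at O1 with C6, 1% into the stretch of the path in which the bonds change, the electronic energy at B3LYP-D3(BJ)/def2-SVP in the gas phase stands at 11.4 kcal/mol above the minimum at the reactant end of the path; C4-C8 is 2.64 Å long (bond order 0.05), O1-C6 is 1.47 Å long (0.89).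

Where does the transition state lie? The transition state lies at 40% of the stretch of the path in which the bonds change. The blind forecast that the transition state would be central does not hold: the two forming and breaking bonds have made 37% of their change in bond order at the transition state, on average: by that measure (under 40% early, over 60% late) it is early; where it lies on the way, in per cent of the stretch, is another measure.

How high does it stand? The climb comes out as a barrier in electronic energy above the minimum at the reactant end of the path at ωB97M-V/def2-TZVP//B3LYP-D3(BJ)/def2-SVP in the gas phase that comes to 26.5 kcal/mol. Next to it stands a barrier in electronic energy above the minimum at the reactant end of the path at B3LYP-D3(BJ)/def2-SVP in the gas phase that comes to 21.5 kcal/mol. The blind forecast of 31.0 kcal/mol for the barrier in electronic energy above the minimum at the reactant end of the path at B3LYP-D3(BJ)/def2-SVP in the gas phase lies 9.5 kcal/mol over the calculated value.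

Do C4-C8 and O1-C6 change together or one after the other? C4-C8 reaches half of its change at 46% of the stretch of the path in which the bonds change, and O1-C6 reaches half of its change at 51% of that stretch. As to the sequence, the blind forecast that C4-C8 would change before O1-C6 along the path stays open: the calculation does not settle it. On the form of the path, the forecast that the path would run in one stage holds: the path has a single stage.

Looking again at C4-C8 and O1-C6, 100% into the stretch of the path in which the bonds change, the electronic energy at B3LYP-D3(BJ)/def2-SVP in the gas phase stands at 12.3 kcal/mol below the minimum at the reactant end of the path; C4-C8 is 1.56 Å long (bond order 0.94), O1-C6 is 2.37 Å long (0.04). At 100% of that stretch the path is not yet at its end: the energy there lies 17.6 kcal/mol above the minimum at the product end of the path. The step comes with a reaction energy in electronic energy between the minima at the two ends of the path at B3LYP-D3(BJ)/def2-SVP in the gas phase that comes to -29.9 kcal/mol.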